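How far does the barrier of this step differ from one level of theory to another?

Let us start with the drawing: `O=[N+]([O-])c1ccc(-c2cc[c:1]([N+:5]#[C-:2])cc2)cc1>>O=[N+]([O-])c1ccc(-c2cc[c:1]([C:2]#[N:5])cc2)cc1`. On the left, C1 is a carbon of a benzene ring and carries N5, which is triply bonded to the terminal atom C2. N5 bears a formal positive charge and C2 a formal negative one. The ring position opposite C1 carries a second benzene ring, and that ring has a nitro group on the position opposite the link. On the right, C1 carries C2, C2 is triply bonded to N5, and neither atom bears a formal charge. As drawn, from left to right, this step is a rearrangement of an isocyanide to a nitrile. Two bonds change: C1-C2 forms and C1-N5 breaks. The biaryl frame and the nitro group are drawn the same on both sides.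

So we have three questions. How high is the barrier at the level that gave the geometries? What do the other levels give on those geometries? How far does each one stand from the first? The level is B3LYP-D3(BJ)/def2-SVP in the gas phase and the energies are given in electronic energy, unless something else is named; a barrier is counted from the reactant at its lowest located minimum. The saddle point and the minima on both sides were optimised at B3LYP-D3(BJ)/def2-SVP, and every other level is a single point on those geometries.

For this step, the calculation arrives at a barrier of 42.1 kcal/mol in electronic energy above the reactant at its lowest located minimum at B3LYP-D3(BJ)/def2-SVP in the gas phase. The same functional with another basis set gives a barrier of 39.0 kcal/mol in electronic energy above the reactant at its lowest located minimum at B3LYP-D3(BJ)/6-31G(d)//B3LYP-D3(BJ)/def2-SVP in the gas phase. A second functional brings a barrier of 41.1 kcal/mol in electronic energy above the reactant at its lowest located minimum at PBE0-D3(BJ)/def2-SVP//B3LYP-D3(BJ)/def2-SVP in the gas phase. That second functional with a second basis set yields a barrier of 37.8 kcal/mol in electronic energy above the reactant at its lowest located minimum at PBE0-D3(BJ)/def2-TZVP//B3LYP-D3(BJ)/def2-SVP in the gas phase. A third functional completes the series with a barrier of 38.9 kcal/mol in electronic energy above the reactant at its lowest located minimum at ωB97X-D/def2-TZVP//B3LYP-D3(BJ)/def2-SVP in the gas phase.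

What about the two sides of the reaction themselves? The step has a reaction energy in electronic energy between the separate, relaxed molecules of the two sides at B3LYP-D3(BJ)/def2-SVP in the gas phase that comes to -19.1 kcal/mol. The next level in our series brings a reaction energy in electronic energy between the separate, relaxed molecules of the two sides at B3LYP-D3(BJ)/6-31G(d)//B3LYP-D3(BJ)/def2-SVP in the gas phase that comes to -21.2 kcal/mol. Then comes a reaction energy in electronic energy between the separate, relaxed molecules of the two sides at PBE0-D3(BJ)/def2-SVP//B3LYP-D3(BJ)/def2-SVP in the gas phase that comes to -19.7 kcal/mol. After it stands a reaction energy in electronic energy between the separate, relaxed molecules of the two sides at PBE0-D3(BJ)/def2-TZVP//B3LYP-D3(BJ)/def2-SVP in the gas phase that comes to -21.0 kcal/mol. The series ends with a reaction energy in electronic energy between the separate, relaxed molecules of the two sides at ωB97X-D/def2-TZVP//B3LYP-D3(BJ)/def2-SVP in the gas phase that comes to -20.2 kcal/mol.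

Now back to the barrier, and to your question of how far each level stands from the geometry's own. Set against B3LYP-D3(BJ)/def2-SVP, B3LYP-D3(BJ)/6-31G(d)//B3LYP-D3(BJ)/def2-SVP lowers the barrier, counted from the reactant at its lowest located minimum, by 3.1 kcal/mol, both in electronic energy in the gas phase. For the second functional with the second basis set, set against B3LYP-D3(BJ)/def2-SVP, PBE0-D3(BJ)/def2-TZVP//B3LYP-D3(BJ)/def2-SVP lowers the barrier, counted from the reactant at its lowest located minimum, by 4.3 kcal/mol, both in electronic energy in the gas phase. For the third functional, set against B3LYP-D3(BJ)/def2-SVP, ωB97X-D/def2-TZVP//B3LYP-D3(BJ)/def2-SVP lowers the barrier, counted from the reactant at its lowest located minimum, by 3.2 kcal/mol, both in electronic energy in the gas phase.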